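The nitroso compound `C[N:9]=[O:1]` carries a methyl group on N9, and N9 is doubly bonded to O1. Its partner `N[NH:7]O` has an amino group, a hydroxyl group and the hydrogen H7 on the nitrogen N7. The product `C[N:9]([OH:1])[N:7](N)O` shows what has to happen. N9-N7 forms, O1-H7 forms and N7-H7 breaks. N9-O1 drops to a single bond. The reacting atoms N9, O1, H7 and N7 make up a ring of four atoms at the transition state.

What would one expect from these structures alone? The forecaster reasoned that the nitroso nitrogen would take up the lone pair of N7 readily. It thought that the amino group would help N7 somewhat, and that the hydroxyl group on the same nitrogen would weaken it as a nucleophile. The forecaster judged that O1 would become basic enough to take H7 only once charge had passed into the nitroso group. The nitrogen-nitrogen bond was therefore expected to be made first and the hydrogen to move afterwards. The forecaster concluded that the transition state would be late, with the hydrogen still mostly on N7. The forecaster pictured a path in two stages over a single saddle point, bond formation and then the shift of the hydrogen. The barrier was expected to be raised by the small ring that the hydrogen must cross and by the weak nucleophile, and held down by the electrophilic nitroso group.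

Two conventions come before the numbers. For the energies, the level is B3LYP-D3(BJ)/def2-SVP in the gas phase and the energies are given in electronic energy, unless something else is named; a barrier is counted from the complex of the two partners. For the bonds, by bond order is meant the Wiberg bond order in the IAO basis, by charge the IAO charge.

Where do the atoms stand at the reactant end of the path? The things to look at are the distance between the two nitrogens and the place of H7. The calculation gives that at 1% of the stretch of the path in which the bonds change the electronic energy at B3LYP-D3(BJ)/def2-SVP in the gas phase is 10.0 kcal/mol above the complex of the two partners, with N9-N7 at 2.15 Å (bond order 0.19), O1-H7 at 2.82 Å (0.00), N7-H7 at 1.02 Å (0.89).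

Which bond moves next, the one between the nitrogens or the ones to H7? According to the calculation, N9-N7 is half changed at 40% of the stretch of the path in which the bonds change. For the bond that gives up the hydrogen, N7-H7 is half changed at 85% of that stretch, and along the path O1-H7 and N7-H7 change together. On the sequence: the blind forecast that N9-N7 would change before N7-H7 along the path holds: along the path N9-N7 changes before N7-H7.

Where on this stretch is the top? The calculation finds that the transition state comes at 82% of the stretch of the path in which the bonds change. On its character: the blind forecast that the transition state would be late does not hold: judged by how far the bond changes have come, the transition state is central.

Does the path divide into parts? On its shape: the forecast that the path would run in two stages does not hold: the path has a single stage.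

How high is the top? The calculation gives a barrier of 39.3 kcal/mol in electronic energy above the complex of the two partners at B3LYP-D3(BJ)/def2-SVP in the gas phase. On the same geometries it gives a barrier of 36.8 kcal/mol in electronic energy above the complex of the two partners at ωB97M-V/def2-TZVP//B3LYP-D3(BJ)/def2-SVP in the gas phase. On the height: the blind forecast of 30.0 kcal/mol for the barrier in electronic energy above the complex of the two partners at B3LYP-D3(BJ)/def2-SVP in the gas phase came out 9.3 kcal/mol too low.

What remains is the product end, where the question is which atom now holds H7 and how the two nitrogens are joined. The calculation gives that at 99% of the stretch of the path in which the bonds change the electronic energy at B3LYP-D3(BJ)/def2-SVP in the gas phase is 10.0 kcal/mol above the complex of the two partners, with N9-N7 at 1.48 Å (bond order 0.94), O1-H7 at 1.00 Å (0.77), N7-H7 at 1.75 Å (0.10).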